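`Fc1ccccc1[C:6](=[CH2:8])[N-:4][N+:5]#[C:1]c1ccccc1>>Fc1ccccc1[C:6]1=[N:4][N:5]=[C:1](c2ccccc2)[CH2:8]1`

`FC(F)[C:6](=[CH2:8])[N-:4][N+:5]#[C:1]c1ccccc1>>FC(F)[C:6]1=[N:4][N:5]=[C:1](c2ccccc2)[CH2:8]1`

Read from left to right, both reactions drawn here are of one class: each is a 1,5-electrocyclisation of an N-vinyl nitrile imine.

The 2-fluorophenyl member and the difluoromethyl member share one reacting chain: a phenyl ring on C1, the triple bond C1-N5, a single bond between the two nitrogen atoms, the single bond N4-C6 and the double bond C6-C8, which ends in the methylene carbon C8. N5 carries a formal positive charge and N4 a formal negative charge, and each reactant is neutral overall. In both reactions C1-C8 forms between the two ends of this chain, and no bond breaks as drawn. A five-membered ring of C1, N5, N4, C6 and C8 closes. In the same step C6-C8 drops to a single bond, N4-C6 rises to a double bond, and C1-N5, triple in the reactant, is drawn double in the product. The two nitrogen atoms stay joined by a single bond, and both formal charges are gone. The group that is changed sits on C6. This atom is bonded directly to C8, the carbon that receives the new bond, and it keeps its three neighbours while both of its ring bonds change order. In the 2-fluorophenyl member the group is a benzene ring with fluorine on the carbon adjacent to the point of attachment; in the difluoromethyl member it is a carbon bearing two fluorine atoms and one hydrogen. Each product is a neutral ring with two carbon-nitrogen double bonds, a methylene group at C8, phenyl on C1 and the changed group on C6.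

Two barriers that lie 1.0 kcal/mol or less apart count as too close to call; one set of geometries, from the gas phase, serves both media; all barriers here are electronic energies from one level, B3LYP-D3(BJ)/def2-SVP; either member's barrier starts from the reactant at its lowest located minimum.

In the gas phase, the 2-fluorophenyl member has a barrier of 15.9 kcal/mol and the difluoromethyl member one of 18.2 kcal/mol; between the two lies a gap of 2.3 kcal/mol, the 2-fluorophenyl member being the lower.

In a conductor-like polarizable continuum model of acetonitrile the barrier is 15.7 kcal/mol for the 2-fluorophenyl member and 17.7 kcal/mol for the difluoromethyl member: the two lie 2.0 kcal/mol apart, and the 2-fluorophenyl member has the lower barrier.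

From the gas phase to the conductor-like model of acetonitrile the 2-fluorophenyl member's barrier moves by -0.2 kcal/mol and the difluoromethyl member's by -0.5 kcal/mol; with its sign, as the difluoromethyl member's barrier less the 2-fluorophenyl member's, the gap reads +2.3 kcal/mol and then +2.0 kcal/mol: a move of 0.3 kcal/mol.

Across 86 counted pairs of 59 reactions in this class, the sizes of the moves have these medians: 0.5 kcal/mol for a barrier, 0.4 kcal/mol for a gap; for eight of ten gaps the move is 0.7 kcal/mol or less; counted over the 41 pairs whose gap is called in the gas phase: the same order in the conductor-like model of acetonitrile in 29, the other order in none, too close to call in 12; the count holds this pair too.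

As for a further pair of this class, the gap in the conductor-like model of acetonitrile is estimated as the gap in the gas phase, plus or minus 0.7 kcal/mol in eight cases of ten; the barriers themselves move somewhat further: 0.5 kcal/mol in the median against 0.4 kcal/mol, less than twice as far; none of these numbers says how accurate the continuum model is.

Here the gap moves by 0.3 kcal/mol and so lies within the 0.7 kcal/mol that eight of ten keep; and the order stands: the lower barrier is the 2-fluorophenyl member's in the gas phase and in the conductor-like model of acetonitrile.

How often such an estimate holds was counted on some computed cases of the class; for further cases it may hold less often.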